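I start from the drawing: `COC(=O)[C:3](C(C)=O)=[N+:8]=[N-:5].COCC[C:7]#[CH:2]>>COCC[C:7]1=[CH:2][C@:3](C(C)=O)(C(=O)OC)[N:8]=[N:5]1`. C3 carries an ester group and an acetyl group. It is also bonded to N8, which carries the formal positive charge, and N8 is bonded to N5, which carries the formal negative charge. C7 carries a two-carbon chain ending in a methoxy group. C2 carries a hydrogen. As drawn, from left to right, this step is a 1,3-dipolar cycloaddition of a diazo compound to an alkyne. Partner A is `COC(=O)[C:3](=[N+:8]=[N-:5])C(C)=O`, which bears C3, N5 and N8, and partner B is `[CH:2]#[C:7]CCOC`, which bears C2 and C7.

I list the bond changes. Two bonds must form: C3-C2 and N5-C7. C3-N8 drops to a single bond. C2-C7 is drawn triple on the left and double on the right. The product holds a ring of five atoms.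

Now I ask what the structures suggested to someone with no calculation. The forecaster reasoned that the two carbonyl groups would leave C3 electron poor. It expected the main orbital interaction to run from a highest occupied orbital centred on N5 into the lowest empty orbital of the alkyne, a mistaken premise, since the highest occupied orbital of a diazo compound is largest on the carbon, here C3. On the forecaster's premise, N5-C7 should be further along than C3-C2 at the transition state. The forecaster reasoned that C3-C2 would stay long because C3 ends up quaternary. It judged that the carbonyl groups would weaken the dipole as a nucleophile at carbon and that the alkyne would be a poor acceptor. The forecaster concluded that both effects would push the barrier up.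

I go to the saddle point. The optimised structure has C3-C2 at 2.18 Å and N5-C7 at 2.22 Å at the transition state, and it has a single imaginary frequency of 479i cm-1. The blind forecast of 2.55 Å for C3-C2 at the transition state came out 0.37 Å too long. The forecast of 2.25 Å for N5-C7 came out 0.03 Å too long, which counts as a hit.

How far have the bonds come? I fix the terms: the bond orders are of Wiberg's kind, in the IAO basis and the charges are IAO charges, at B3LYP-D3(BJ)/def2-SVP. The bond order of C3-C2 at the transition state, 0.32, and that of N5-C7, 0.31, are about the same. On the old bonds I read a bond order of 1.19 for C3-N8 at the transition state and a bond order of 2.48 for C2-C7. Next I want the progress of each new bond. C3-C2 has covered 31% of the way to its product bond order, and N5-C7 has covered 28% of the way to its product bond order. The blind forecast that N5-C7 would be further along than C3-C2 at the transition state stays open: the calculation does not settle it.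

Where does this point lie on the path? On average the two forming bonds stand at 30% of their change in bond order at the transition state, and the transition state is early. I also check the shape of the path: the path has a single stage.

Now I turn to the energies. The level is B3LYP-D3(BJ)/def2-TZVP//B3LYP-D3(BJ)/def2-SVP in the gas phase, the energies are given in electronic energy and a barrier is counted from the complex of the two partners, unless something else is named. The climb comes out as a 25.0 kcal/mol barrier in electronic energy above the complex of the two partners at B3LYP-D3(BJ)/def2-TZVP//B3LYP-D3(BJ)/def2-SVP in the gas phase. The blind forecast of 15.5 kcal/mol for the barrier in electronic energy above the complex of the two partners at B3LYP-D3(BJ)/def2-TZVP//B3LYP-D3(BJ)/def2-SVP in the gas phase came out 9.5 kcal/mol too low.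

What does it cost to bend each partner into shape? The electronic distortion energy of partner B at B3LYP-D3(BJ)/def2-SVP in the gas phase, 12.0 kcal/mol, is smaller than that of partner A, 29.8 kcal/mol. I write the balance down: the 29.8 kcal/mol of electronic energy to distort partner A, the 12.0 kcal/mol of electronic energy to distort partner B and the electronic interaction energy of -21.3 kcal/mol between them add up to the barrier of 20.5 kcal/mol in electronic energy above the separated molecules at B3LYP-D3(BJ)/def2-SVP in the gas phase.

Where does the step end? I land on a reaction energy of -31.6 kcal/mol in electronic energy between the minima at the two ends of the path at B3LYP-D3(BJ)/def2-TZVP//B3LYP-D3(BJ)/def2-SVP in the gas phase. With the geometries unchanged, a better level, ωB97M-V/def2-TZVP, gives this step a barrier of 26.4 kcal/mol above the complex of the two partners and a reaction energy of -39.6 kcal/mol.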